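You asked what it takes to turn the amide in this molecule: `C(c1ccncc1)O[CH2:4][C:3](=[O:2])[N:6]1[CH2:1]CN(c2ccc(F)cc2F)C[CH2:5]1`. Start at the fluorinated end, a phenyl ring with two fluorines, one beside its link to the piperazine ring and one opposite that link. The link runs to a ring nitrogen. Walk across the piperazine ring, along either pair of methylene groups, and you reach the other ring nitrogen, N6, whose ring neighbours are C1 and C5. N6 also holds the carbonyl carbon C3, which carries O2 and the methylene C4. From C4 the chain runs through an ether oxygen and one further methylene to a pyridine ring, attached at the carbon opposite its nitrogen. The part that moves is the link C3-N6, with the piperazine ring on one end and the carbonyl with its chain on the other. The motion is a rotation about the bond from carbon to nitrogen in a tertiary amide. The drawing leaves several things open. Which ring carbon faces O2 at each end? What does N6 do on the way over? Do the bonds around C3 change, and what does the trip cost? Behind the energies and coordinates stands the neural network potential OrbMol v2. At the outset C1 stands on the side of O2, and at the finish C5 does. The drawing makes C1 and C5 equivalent: the two ends differ only in how the rest is folded. Two angles track the turn, one for each ring carbon. The dihedral angle O2-C3-N6-C5 passes from about 165° at the outset to 61° at the top and to about 5° at the finish. The torsion angle O2-C3-N6-C1 moves from about 10° at the outset to -66° at the top and to about 175° at the finish. At the top both groups on N6 lean toward O2, one on each face of the carbonyl plane. Now look at N6 itself. The sum of the three bond angles at N6 moves from 356° through about 335° at the top to 359°. C3-N6 moves from 1.37 Å through 1.43 Å at the top to 1.36 Å. Then go to the other bonds at C3. At the outset C3-O2 is 1.22 Å, at the top 1.20 Å, at the finish 1.21 Å. C3-C4 is 1.53 Å at the outset, 1.51 Å at the top and 1.53 Å at the finish. That leaves the energies. Barriers count from the starting form, in gas-phase electronic energy. The turn takes a barrier of 14.7 kcal/mol. The path was followed from one initial conformer. The form at the finish returns over a barrier of 13.7 kcal/mol for the way back. Just one of the two ways over the top was followed. The end lies 1.0 kcal/mol above the start. The potential approximates ωB97M-V in def2-TZVPD.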